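`Cl[C:4]([CH:3]=[CH2:5])=[CH2:2].O=C/[CH:1]=[CH:7]/C(F)(F)F`

Look at the ring of six reacting atoms before anything else: C1, C2, C4, C3, C5 and C7. Four of them come from the diene `[CH2:5]=[CH:3][C:4](=[CH2:2])Cl`, which carries its chlorine on C4. The other two, C1 and C7, are the alkene carbons of `O=C/[CH:1]=[CH:7]/C(F)(F)F`, with the aldehyde group on C1 and the trifluoromethyl group on C7. With labels the whole step is `Cl[C:4]([CH:3]=[CH2:5])=[CH2:2].O=C/[CH:1]=[CH:7]/C(F)(F)F>>O=C[C@H:1]1[CH2:2][C:4](Cl)=[CH:3][CH2:5][C@@H:7]1C(F)(F)F`. What has to happen? C5-C7 forms and C2-C1 forms, two new bonds that close the cyclohexene `O=C[C@H:1]1[CH2:2][C:4](Cl)=[CH:3][CH2:5][C@@H:7]1C(F)(F)F`. Inside the diene, C5-C3 drops to a single bond, C4-C2 drops to a single bond, and C3-C4 rises to a double bond. In the other partner C7-C1 drops to a single bond. The saddle point is endo, with the diene s-cis.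

Now you ask how high the barrier is. That question needs a convention, and you state it once: barriers are counted from the separated molecules; unless something else is named they are given in electronic energy, in the gas phase, at ωB97M-V/def2-TZVP//B3LYP-D3(BJ)/def2-SVP. For this cycloaddition the calculation finds a 14.3 kcal/mol barrier in electronic energy above the separated molecules at ωB97M-V/def2-TZVP//B3LYP-D3(BJ)/def2-SVP in the gas phase.

From where else can you count? The two partners form a complex on their way in, and from that starting point the same saddle point stands behind a 15.5 kcal/mol barrier in electronic energy above the complex of the two partners at ωB97M-V/def2-TZVP//B3LYP-D3(BJ)/def2-SVP in the gas phase. At the level of the geometry itself, counted from the complex of the two partners the barrier in electronic energy at B3LYP-D3(BJ)/def2-SVP in the gas phase is 3.8 kcal/mol higher than counted from the separated molecules. The depth of the complex is no sharp number here: in a double-zeta basis close partners borrow each other's basis functions, and that lowers both the complex and the transition state by a few kcal/mol against the separated molecules.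

What do other levels make of the same geometries? Side by side, the barrier in electronic energy above the separated molecules in the gas phase, always with the saddle point and the minima on both sides as optimised at B3LYP-D3(BJ)/def2-SVP, comes to 6.8 kcal/mol at B3LYP-D3(BJ)/def2-SVP, 6.4 kcal/mol at B3LYP-D3(BJ)/6-31G(d), 13.3 kcal/mol at M06-2X/def2-TZVP, 14.0 kcal/mol at ωB97X-D/6-311+G(d,p) and 14.3 kcal/mol at ωB97M-V/def2-TZVP. You can read each against the geometry's own level. To begin, going from B3LYP-D3(BJ)/def2-SVP to B3LYP-D3(BJ)/6-31G(d)//B3LYP-D3(BJ)/def2-SVP, in electronic energy in the gas phase, moves the barrier, counted from the separated molecules, by 0.4 kcal/mol, which counts as about the same. Next, going from B3LYP-D3(BJ)/def2-SVP to M06-2X/def2-TZVP//B3LYP-D3(BJ)/def2-SVP, in electronic energy in the gas phase, raises the barrier, counted from the separated molecules, by 6.4 kcal/mol. Then, going from B3LYP-D3(BJ)/def2-SVP to ωB97X-D/6-311+G(d,p)//B3LYP-D3(BJ)/def2-SVP, in electronic energy in the gas phase, raises the barrier, counted from the separated molecules, by 7.1 kcal/mol.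

And what does a surrounding medium do? For toluene, going from the gas phase to a conductor-like polarizable continuum model of toluene at B3LYP-D3(BJ)/def2-SVP, in electronic energy, moves the barrier, counted from the separated molecules, by 0.3 kcal/mol, which counts as about the same, and going from the gas phase to the SMD (solvation model based on density) continuum model of toluene at B3LYP-D3(BJ)/def2-SVP, in electronic energy, moves the barrier, counted from the separated molecules, by 0.3 kcal/mol, which counts as about the same. For acetonitrile, going from the gas phase to a conductor-like polarizable continuum model of acetonitrile at B3LYP-D3(BJ)/def2-SVP, in electronic energy, moves the barrier, counted from the separated molecules, by 0.4 kcal/mol, which counts as about the same, and going from the gas phase to the SMD (solvation model based on density) continuum model of acetonitrile at B3LYP-D3(BJ)/def2-SVP, in electronic energy, moves the barrier, counted from the separated molecules, by 0.0 kcal/mol, which counts as about the same.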